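The bonds to make in `[CH:2]#[N+:9][S-:8].C/[CH:6]=[N:3]/c1ccccc1>>C[C@@H:6]1[CH:2]=[N:9][S:8][N:3]1c1ccccc1` are C2-C6 and S8-N3. The step drawn here, read from left to right, is a 1,3-dipolar cycloaddition of a nitrile sulfide to an imine. This way round is one of two ways in which these two partners could add; calculation alone does not settle which way such partners take in an experiment. On the left stand two molecules. The nitrile sulfide `[CH:2]#[N+:9][S-:8]` is a three-atom chain of C2, N9 and S8, with a hydrogen on C2, a triple bond C2-N9, a formal plus charge on N9 and a formal minus charge on S8. The imine `C/[CH:6]=[N:3]/c1ccccc1` has a double bond C6-N3; C6 carries a methyl group and a hydrogen, and N3 carries a phenyl group. On the right stands one neutral molecule, `C[C@@H:6]1[CH:2]=[N:9][S:8][N:3]1c1ccccc1`, with a five-membered ring of one sulfur, two nitrogens and two carbons. The new bond C2-C6 joins the carbon end of the chain to the imine carbon. The new bond S8-N3 joins the sulfur end of the chain to the imine nitrogen. C6-N3 drops to a single bond. C2-N9, a triple bond on the left, is a double bond on the right. The formal charges on N9 and S8 are gone. C6 now holds four different groups, namely methyl, hydrogen, C2 and N3, and the product is drawn with one configuration at that centre. A reaction energy is the difference between the separate, relaxed molecules of the two sides; the comparison is of electronic energies in the gas phase; one set of geometries, optimised at B3LYP-D3(BJ)/def2-SVP, serves both levels. This step's reaction energy reads -28.3 kcal/mol at B3LYP-D3(BJ)/def2-SVP and -26.5 kcal/mol at B3LYP-D3(BJ)/def2-TZVP; the shift is +1.8 kcal/mol. In this class, with 69 steps counted, the shift has its median at +5.1 kcal/mol; +3.6 kcal/mol to +6.6 kcal/mol holds eight of ten; this step, not one of those counted, lies under that span. Given a further step of the class, the class's rule gives that step's reaction energy at B3LYP-D3(BJ)/def2-TZVP as the one at B3LYP-D3(BJ)/def2-SVP plus 5.1 kcal/mol, usually to within 1.5 kcal/mol, that span's farthest reach from its median; that margin is on the change of level alone. For this step the rule yields -28.3 kcal/mol plus 5.1 kcal/mol, that is -23.2 kcal/mol; the value computed at B3LYP-D3(BJ)/def2-TZVP is -26.5 kcal/mol; the two values lie 3.3 kcal/mol apart, outside the margin.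

How often such an estimate holds was counted on some computed cases of the class; for further cases it may hold less often.

With the geometries unchanged, a better level, ωB97M-V/def2-TZVP, gives this step a reaction energy of -35.4 kcal/mol.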